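`N[c:5]1[cH:1]o[c:3](O)[c:7]1N`

The bonds change among C1, C3, C5 and C7, the four carbon atoms of the five-membered ring in `N[c:5]1[cH:1]o[c:3](O)[c:7]1N`; the fifth ring atom is an oxygen that joins C1 and C3. C3 carries a hydroxyl group, C5 and C7 carry one amino group each, and C1 carries a hydrogen.

What must happen to reach `N[C:5]1=[C:7](N)[C:3]2(O)O[CH:1]21`? C1 and C3 are both bonded to the ring oxygen but not to each other. In the product they are: C3-C1 forms. The product has two rings, and both contain C1 and C3. One holds C1, C3 and the oxygen. The other holds C1, C3, C7 and C5.

What happens to the remaining carbon-carbon bonds? In the product the only double bond is drawn between C7 and C5, and C1 and C3 each have four single bonds. At the saddle point the reacting atoms C1 and C3 form a ring of three atoms with the bridging oxygen.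

At which level were the structures found? The saddle point and the minima on both sides of it were optimised at B3LYP-D3(BJ)/def2-SVP, and every other level is a single point on those geometries.

How high is the climb from the reactant to this saddle point? A convention comes before any energy: what follows is electronic energy at B3LYP-D3(BJ)/def2-SVP in the gas phase wherever nothing else is named, with each barrier counted from the minimum at the reactant end of the path. For the geometry's own level the calculation gives a 79.6 kcal/mol barrier in electronic energy above the minimum at the reactant end of the path at B3LYP-D3(BJ)/def2-SVP in the gas phase.

How does the number read elsewhere? Going through the levels one functional after another, the calculation gives a 79.0 kcal/mol barrier in electronic energy above the minimum at the reactant end of the path at B3LYP/def2-SVP//B3LYP-D3(BJ)/def2-SVP in the gas phase. Next comes a 78.3 kcal/mol barrier in electronic energy above the minimum at the reactant end of the path at M06-2X/def2-TZVP//B3LYP-D3(BJ)/def2-SVP in the gas phase. The last functional yields a 77.1 kcal/mol barrier in electronic energy above the minimum at the reactant end of the path at ωB97M-V/def2-TZVP//B3LYP-D3(BJ)/def2-SVP in the gas phase.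

Where does the product lie relative to the reactant? For the geometry's own level the calculation gives a reaction energy of 60.1 kcal/mol in electronic energy between the minima at the two ends of the path at B3LYP-D3(BJ)/def2-SVP in the gas phase. The same functional used as a single point yields a reaction energy of 59.2 kcal/mol in electronic energy between the minima at the two ends of the path at B3LYP/def2-SVP//B3LYP-D3(BJ)/def2-SVP in the gas phase. Then comes a reaction energy of 55.9 kcal/mol in electronic energy between the minima at the two ends of the path at M06-2X/def2-TZVP//B3LYP-D3(BJ)/def2-SVP in the gas phase. The remaining level gives a reaction energy of 54.6 kcal/mol in electronic energy between the minima at the two ends of the path at ωB97M-V/def2-TZVP//B3LYP-D3(BJ)/def2-SVP in the gas phase.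

How much does the barrier move against the geometry's own level? According to the calculation, going from B3LYP-D3(BJ)/def2-SVP to B3LYP/def2-SVP//B3LYP-D3(BJ)/def2-SVP, in electronic energy in the gas phase, moves the barrier, counted from the minimum at the reactant end of the path, by 0.6 kcal/mol, which counts as about the same. For the next functional, going from B3LYP-D3(BJ)/def2-SVP to M06-2X/def2-TZVP//B3LYP-D3(BJ)/def2-SVP, in electronic energy in the gas phase, lowers the barrier, counted from the minimum at the reactant end of the path, by 1.3 kcal/mol. For the last one, going from B3LYP-D3(BJ)/def2-SVP to ωB97M-V/def2-TZVP//B3LYP-D3(BJ)/def2-SVP, in electronic energy in the gas phase, lowers the barrier, counted from the minimum at the reactant end of the path, by 2.5 kcal/mol.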